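How high is the barrier of the step `c1(nc2c([n:3]ccc2Cl)n1CC(N(C)C)=O)-c1ccc(Cl)cc1.C[CH2:9][Br:5]>>[CH2:9]([n+:3]1ccc(Cl)c2c1n(c(n2)-c1ccc(cc1)Cl)CC(N(C)C)=O)C.[Br-:5]`, and how long are its two changing bonds at the transition state?

The forecaster reasoned that a neutral pair would become an ion pair, with N3 attacking C9 from the back and expelling bromide. The step is a displacement of halide from an alkyl halide by a pyridine-type ring nitrogen. In the substrate, N3 is a ring nitrogen bonded to two ring carbons and bearing no substituent; in the bromoethane, C9 is the methylene carbon bonded to Br5. N3-C9 forms and C9-Br5 breaks, so the product side shows a ring cation with an ethyl group on N3, beside bromide.

The forecaster expected that separating these charges would be heavily penalised, and it reasoned that bromide should help somewhat as a good leaving group. The forecaster argued that the methyl group on C9 would hinder the attack. The forecaster reasoned that the ring chlorine and the fused imidazole would reduce the basicity of N3, but it thought the large ring system could spread the positive charge. The forecaster assumed that the side chain with the amide group would obstruct the approach to N3, while its carbonyl oxygen might offer some electrostatic stabilisation to the cationic ring. The forecaster expected the carbon-bromine bond to stretch well beyond its normal length, because the charges would need that stretch to gain enough attraction. It judged that the bond from N3 to C9 should be fairly advanced.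

Now the calculation. Coordinates and energies were taken from a neural network potential named OrbMol v2. Barriers count from the complex of the two partners, as gas-phase electronic energy, unless noted. The height of the step comes out as a barrier of 34.5 kcal/mol. The blind guess of 29.0 kcal/mol for the barrier came out 5.5 kcal/mol too low. The path was followed from a single starting conformer.

Next, the two bonds at the transition state. Bond orders (Wiberg) and charges are from GFN2-xTB. The calculation assigns an N3-C9 bond order of 0.34 in the transition state and a C9-Br5 bond order of 0.51.

The forming bond comes next in the answer, and the optimised structures have N3-C9 at 1.49 Å at the product end of the path and N3-C9 measuring 2.00 Å in the transition structure. The forecast of 2.07 Å for N3-C9 came out 0.07 Å too long.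

For the breaking bond, the computed geometries show C9-Br5 at 1.96 Å at the path's reactant end and C9-Br5 measuring 2.57 Å in the transition structure. The guess of 2.50 Å for C9-Br5 came out 0.07 Å too short. The potential stands in for ωB97M-V with def2-TZVPD.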